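`C[C:8]#[N+:5][CH2-:4].FC(F)(F)[C:9]#[CH:7]`

On the left of the step, a methyl group sits on C8 of the nitrile ylide `C[C:8]#[N+:5][CH2-:4]`, next to the positively charged N5, and the methylene end C4, which bears the formal negative charge, carries two hydrogens. Its partner is the terminal alkyne `FC(F)(F)[C:9]#[CH:7]`, whose C9 bears a trifluoromethyl group and whose C7 bears one hydrogen. On the right stands `C[C:8]1=[N:5][CH2:4][C:9](C(F)(F)F)=[CH:7]1`, a neutral five-membered ring of one nitrogen and four carbons. As drawn, from left to right, this step is a 1,3-dipolar cycloaddition of a nitrile ylide to an alkyne.

Two bonds form. The new bond C8-C7 joins the ylide carbon that bears the methyl group to the hydrogen-bearing end of the alkyne. The new bond C4-C9 joins the methylene end of the ylide to the alkyne carbon that bears the trifluoromethyl group. As drawn, no atom leaves its partner; what is gone are two triple bonds. The triple bond C7-C9 of the alkyne is a double bond in the product, and the triple bond at N5 of the ylide stands there as a double bond from C8 to N5. The formal charges on N5 and C4 are gone as well, and C4 stands in the ring as a methylene group between N5 and C9.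

One set of geometries, optimised at B3LYP-D3(BJ)/def2-SVP, serves both levels; by reaction energy is meant the difference between the separate, relaxed molecules of the two sides; all energies are electronic energies in the gas phase. For this step the calculation gives a reaction energy of -101.1 kcal/mol at B3LYP-D3(BJ)/def2-SVP and of -95.5 kcal/mol at B3LYP-D3(BJ)/def2-TZVP; the shift is +5.6 kcal/mol. For this class (296 counted steps), the shift has a median of +5.6 kcal/mol, eight of ten from +5.1 kcal/mol to +6.4 kcal/mol; among those counted, this step lies inside that span. Given a further step of the class, the class's rule gives that step's reaction energy at B3LYP-D3(BJ)/def2-TZVP as the one at B3LYP-D3(BJ)/def2-SVP plus 5.6 kcal/mol, give or take 0.8 kcal/mol (how far that span reaches from its median); that margin is on the change of level alone. Worked on this step, -101.1 kcal/mol plus 5.6 kcal/mol makes -95.5 kcal/mol: the value at B3LYP-D3(BJ)/def2-TZVP, to the tenth. B3LYP-D3(BJ)/def2-TZVP puts this step's reaction energy too high: on the same geometries ωB97M-V/def2-TZVP gives -104.4 kcal/mol.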